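Going along `C[SiH:7](C)[CH2:4]/[CH:9]=[CH:5]/Oc1ccccc1>>C[SiH:7](C)[C@H:5](Oc1ccccc1)[CH:9]=[CH2:4]`: Si7 carries two methyl groups and one hydrogen, and its fourth bond goes to C4, a methylene carbon. C4 sits next to C9, which bears one hydrogen, and C9 is double-bonded to C5. C5 bears one hydrogen and a phenoxy group, whose oxygen links it to an unsubstituted benzene ring. On the left of the arrow stands an open-chain silane that is also a phenyl ether of an enol, with its silylmethyl group and its phenoxy group drawn on opposite sides of C9-C5. On the right stands an open-chain isomer. Silicon moves along the three-carbon chain from one end to the other: Si7-C4 breaks and Si7-C5 forms. The double bond moves as well, as C9-C5 drops to a single bond and C4-C9 rises to a double bond. In the product C4 is the terminal methylene of a vinyl group, and C5 now bears silicon, oxygen, hydrogen and C9 and is drawn as a stereocentre.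

Of this reaction's class 33 reactions are computed by us and summarised on a card (the numbers of one class's reactions, counted together); each is, as drawn, a 1,3-silyl shift of an allylsilane; these reactions all start from an (E)- or (Z)-3-substituted allylsilane with three hydrogens on silicon, an (E)-3-substituted allyldimethylsilane, or an (E)-crotylsilane with two hydrogens and an aryl or tert-butyl group on silicon. A barrier counts from the minimum at the reactant end of the path; all energies are electronic, at ωB97M-V/def2-TZVP//B3LYP-D3(BJ)/def2-SVP in the gas phase. From 45.4 kcal/mol to 49.9 kcal/mol run the middle eight tenths of the card's barriers; the median of all is 47.1 kcal/mol. How far the median of the others carries as an estimate, the members show: left out in turn and given it, they are missed by 1.8 kcal/mol on the mean; for 76% of them it lies within two kcal/mol. Left out in its turn, this reaction is given 47.0 kcal/mol. 51.7 kcal/mol is the barrier from this reaction's own calculation. This barrier lies over the upper end of the span in which eight of ten of the card's barriers lie. The estimate missed by 4.7 kcal/mol, too low; that is larger than the card's mean error of 1.8 kcal/mol. At the saddle point, for Si7-C5 eight of ten of the card's reactions have 2.29 Å to 2.40 Å, the card estimates 2.36 Å, and the calculation gives 2.36 Å; for Si7-C4 eight of ten of the card's reactions have 2.33 Å to 2.49 Å, the card estimates 2.37 Å, and the calculation gives 2.40 Å.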